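`C[CH:1]=[N+:8]=[N-:5].COC(OC)/[CH:2]=[CH:9]/C`

Let me put the job to you straight: you have to make C1-C9 and N5-C2, and you can see both in the reaction as drawn, `C[CH:1]=[N+:8]=[N-:5].COC(OC)/[CH:2]=[CH:9]/C>>COC(OC)[C@@H:2]1[N:5]=[N:8][C@@H:1](C)[C@H:9]1C`. No bond is drawn as breaking outright, but C1-N8 drops to a single bond, and so does C9-C2.

As drawn, from left to right, this step is a 1,3-dipolar cycloaddition of a diazo compound to an alkene.

Take the left side with me. C1 is the carbon of the diazo compound: it carries a methyl group and one hydrogen, and it is double-bonded to N8. N8 is the middle nitrogen, with a formal plus charge, and N5 is the terminal nitrogen, with a formal minus charge. Now the right side. In the alkene, C2 is double-bonded to C9. C9 carries a methyl group, and C2 carries a carbon with two methoxy groups on it.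

Put the two sides together on your page. The chain C1, N8, N5 has two ends, the bond C9-C2 has two ends, and each end of the chain goes to one end of that bond, so a ring closes. The ring in the drawn product has five atoms, three from the diazo compound and two from the alkene. In that product C1, C9 and C2 each hold four single bonds, and N5 and N8 are joined by a double bond.

Two ground rules for our walk along the path. Here the level is B3LYP-D3(BJ)/def2-SVP in the gas phase, energies are told in electronic energy and a barrier is measured from the complex of the two partners, save where something else is named. Also, by bond order is meant the Wiberg bond order in the IAO basis.

Keep your eye on the two pairs of atoms that have to join, C1 with C9 and N5 with C2. At 24% of the stretch of the path in which the bonds change, the electronic energy at B3LYP-D3(BJ)/def2-SVP in the gas phase is 17.5 kcal/mol above the complex of the two partners, with C1-C9 at 2.40 Å (bond order 0.18), N5-C2 at 2.49 Å (0.14).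

Where does the transition state lie? The transition state is reached at 38% of the stretch of the path in which the bonds change.

How high is that point? The calculation finds a 19.7 kcal/mol barrier in electronic energy above the complex of the two partners at B3LYP-D3(BJ)/def2-SVP in the gas phase. Beside it stands a 20.9 kcal/mol barrier in electronic energy above the complex of the two partners at ωB97M-V/def2-TZVP//B3LYP-D3(BJ)/def2-SVP in the gas phase.

How far have C1-C9 and N5-C2 come at the transition state? Early or late is judged here by the bond orders: on average the two forming bonds have come 32% of their way at the transition state (early under 40%, late over 60%), which makes it early; the place on the way, in per cent of the stretch, is a second measure.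

Along the path the bonds change in one stage.

Now walk on along the path, and look once more at C1 with C9 and at N5 with C2. At 77% of the stretch of the path in which the bonds change, the electronic energy at B3LYP-D3(BJ)/def2-SVP in the gas phase is 3.8 kcal/mol below the complex of the two partners, with C1-C9 at 1.72 Å (bond order 0.88), N5-C2 at 1.97 Å (0.71). From the point at 77% of that stretch the energy has 23.8 kcal/mol yet to fall to the minimum at the product end of the path. For the step as a whole, the calculation arrives at a reaction energy that comes to -27.6 kcal/mol in electronic energy between the minima at the two ends of the path at B3LYP-D3(BJ)/def2-SVP in the gas phase. On the same geometries the more reliable ωB97M-V/def2-TZVP gives this step a reaction energy of -35.5 kcal/mol.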